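`C[C:3](C)=[S+:2][O-:7].c1coc([C:8]#[CH:4])n1`

The question is which bonds change in the step below, and between which labelled atoms.

Two methyl groups sit on C3 and an oxazole ring sits on C8 in the step as drawn, `C[C:3](C)=[S+:2][O-:7].c1coc([C:8]#[CH:4])n1>>C[C:3]1(C)[S:2][O:7][CH:4]=[C:8]1c1ncco1`.

The step drawn here, read from left to right, is a 1,3-dipolar cycloaddition of a sulfine (a thiocarbonyl oxide) to an alkyne.

On the left, the sulfine is a chain of three heavy atoms: C3 is double-bonded to S2, and S2 is singly bonded to O7, with a formal positive charge on S2 and a formal negative charge on O7. Its partner is a terminal alkyne: C8 is triple-bonded to C4, and C4 bears one hydrogen. The oxazole ring is attached to C8 through the ring carbon that stands between its oxygen and its nitrogen.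

On the right stands one product, a ring of five atoms with no formal charge. Its ring atoms run C3, S2, O7, C4, C8. C3-C8 forms, joining the carbon with the two methyl groups to the alkyne carbon with the oxazole ring. O7-C4 forms, joining the oxygen to the alkyne carbon with the hydrogen. C3-S2 drops to a single bond, and C8-C4 drops to a double bond. In the product, C3 is a saturated ring carbon bonded to S2, C8 and two methyl carbons, while C8 and C4 are the two alkene carbons of the ring.

By reaction energy is meant the difference between the separate, relaxed molecules of the two sides; both levels are run on one set of geometries, from B3LYP-D3(BJ)/def2-SVP; all energies are electronic energies in the gas phase.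

This step's reaction energy reads -66.5 kcal/mol at B3LYP-D3(BJ)/def2-SVP and -54.4 kcal/mol at ωB97M-V/def2-TZVP; the shift is +12.1 kcal/mol.

Within the class, over 679 counted steps, the shift has a median of +11.6 kcal/mol, eight of ten from +9.0 kcal/mol to +13.7 kcal/mol; this step, one of those counted, lies inside that span.

On a further step of the class, its reaction energy at B3LYP-D3(BJ)/def2-SVP plus 11.6 kcal/mol stands for the one at ωB97M-V/def2-TZVP, allowing 2.6 kcal/mol, as far as that span reaches from the median; the margin is on the shift between the two levels alone, not on how accurate either level is.

This step by the rule: -66.5 kcal/mol plus 11.6 kcal/mol comes to -54.9 kcal/mol; at ωB97M-V/def2-TZVP the calculation gives -54.4 kcal/mol; the two values lie 0.5 kcal/mol apart, inside the margin.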